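You have a triple bond with two different ends, and a molecule that delivers sulfur to one end and hydrogen to the other: which end takes the sulfur?

Look at the two molecules before anything moves. The alkyne is `CC(C)(Cl)[C:4]#[CH:7]`. C4 carries a carbon with a chlorine and two methyl groups, and C7 carries a hydrogen of its own. The molecule that adds to it is `C[S:3][OH:9]`, where S3 carries a methyl group and O9, and O9 carries H9.

What can you read off the drawn reactions? One way is the sulfur at less substituted carbon path: `CC(C)(Cl)[C:4]#[CH:7].C[S:3][OH:9]>>CC(C)(Cl)/[CH:4]=[CH:7]/[S@:3](C)=[O:9]`. Here C7-S3 forms, C4-H9 forms and O9-H9 breaks, in the same step. The other way is the sulfur at more substituted carbon path: `CC(C)(Cl)[C:4]#[CH:7].C[S:3][OH:9]>>CC(C)(Cl)[C:4](=[CH2:7])[S@@:3](C)=[O:9]`. Here C4-S3 forms, C7-H9 forms and O9-H9 breaks, again in the same step. Notice what the two share. In each, two bonds form and one breaks, the carbon-carbon triple bond drops to a double bond, S3-O9 rises from a single to a double bond, and the sulfur ends up with its methyl group and its oxygen. Notice, too, what separates them: the carbon that takes S3 never takes H9.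

Two questions stand open. How high is the barrier on each path? And how do the two transition states differ in the way the three bonds have moved?

Take the yardstick for the bonds: bond orders are Wiberg bond orders in the IAO basis, at B3LYP-D3(BJ)/def2-SVP. Where do the saddle points sit? In the calculation, the transition state is early in both paths.

Now follow the sulfur at less substituted carbon path. How far has the new bond to sulfur come? C7-S3 stands at 49% of its change in bond order at the transition state of the sulfur at less substituted carbon path. And the two bonds to the travelling hydrogen? C4-H9 stands at 29% of its change in bond order, and O9-H9 stands at 30% of its change in bond order. For the reacting centre as a whole, the three forming and breaking bonds have made 36% of their change in bond order on average.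

Turn to the sulfur at more substituted carbon path and ask the same things. What about the new bond to sulfur here? C4-S3 stands at 42% of its change in bond order at the transition state of the sulfur at more substituted carbon path. And the travelling hydrogen? C7-H9 stands at 38% of its change in bond order, and O9-H9 stands at 39% of its change in bond order. For this reacting centre as a whole, the three forming and breaking bonds have made 40% of their change in bond order on average.

How high are these saddle points? Fix the convention for the energies: the setting, unless another is named: electronic energy, ωB97M-V/def2-TZVP//B3LYP-D3(BJ)/def2-SVP, the gas phase, with a barrier measured from the separated molecules. Each path has its barrier, and the barrier in electronic energy above the separated molecules at ωB97M-V/def2-TZVP//B3LYP-D3(BJ)/def2-SVP in the gas phase on the sulfur at less substituted carbon path, 12.1 kcal/mol, and that on the sulfur at more substituted carbon path, 12.8 kcal/mol, are about the same. What is the gap? The barrier in electronic energy above the separated molecules at ωB97M-V/def2-TZVP//B3LYP-D3(BJ)/def2-SVP in the gas phase of the sulfur at more substituted carbon path and that of the sulfur at less substituted carbon path lie 0.7 kcal/mol apart, which counts as about the same.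

Which end, then, takes the sulfur? The sulfur at less substituted carbon path and the sulfur at more substituted carbon path lie too close to name a winner.

What sets the two transition states apart? Start with the overall progress of the bonds: the mean share of their change in bond order that the three forming and breaking bonds have made at the transition state of the sulfur at less substituted carbon path, 36%, and that at the transition state of the sulfur at more substituted carbon path, 40%, are about the same. Where does the bond that breaks stand? The share of its change in bond order that O9-H9 has made at the transition state of the sulfur at more substituted carbon path, 39%, is larger than that at the transition state of the sulfur at less substituted carbon path, 30%. How evenly do the three bonds move? The synchronicity at the transition state of the sulfur at less substituted carbon path, 0.82, is smaller than that at the transition state of the sulfur at more substituted carbon path, 0.97.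

Now look inside each saddle point. How do the new bond to sulfur and the bonds to hydrogen compare on the first path you followed? At the transition state of the sulfur at less substituted carbon path, C7-S3 is further along than C4-H9, and at the transition state of the sulfur at less substituted carbon path, O9-H9 is less advanced than C7-S3. And the two bonds to the hydrogen? O9-H9 and C4-H9 are about equally far along at the transition state of the sulfur at less substituted carbon path. What about those two bonds on the second path? O9-H9 and C7-H9 are about equally far along at the transition state of the sulfur at more substituted carbon path.

What of the two products? The reaction energy in electronic energy between the separate, relaxed molecules of the two sides at ωB97M-V/def2-TZVP//B3LYP-D3(BJ)/def2-SVP in the gas phase on the sulfur at less substituted carbon path, -33.8 kcal/mol, is lower than that on the sulfur at more substituted carbon path, -31.4 kcal/mol.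

One last look at the barriers, this time from the method that supplied the geometries: the barrier in electronic energy above the separated molecules at B3LYP-D3(BJ)/def2-SVP in the gas phase on the sulfur at less substituted carbon path, 6.8 kcal/mol, and that on the sulfur at more substituted carbon path, 6.1 kcal/mol, are about the same.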